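The reaction `c1ccc([C:4]#[C:5][CH2:6][O:7][S:9]c2ccccc2)cc1>>c1ccc([C:4](=[C:5]=[CH2:6])[S@:9](c2ccccc2)=[O:7])cc1` requires one new bond, C4-S9, and the loss of one bond, C6-O7. The step drawn here, read from left to right, is a [2,3]-sigmatropic rearrangement of a propargylic sulfenate to an allenyl sulfoxide. In the reactant a chain runs from C4 through C5, C6 and O7 to S9. C4 is an alkyne carbon that carries a phenyl ring, and the triple bond joins it to C5. C5 is bonded to C6, a methylene carbon that carries O7. O7 is singly bonded to S9, a divalent sulfur that carries a second phenyl ring. C4 and S9 are the ends of this chain and share no bond in the reactant. At the saddle point the reacting atoms C4, C5, C6, O7 and S9 form a ring of five atoms. C4-C5, a triple bond in the reactant, is a double bond in the product. C5-C6 rises to a double bond. O7-S9 rises to a double bond. The product is an allene, with C5 as its central carbon and C6 as a terminal methylene end. C4 now bears the phenyl ring and S9. S9 bears O7, the second phenyl ring and C4, and it is drawn as a stereocentre of one configuration. Barriers from the reactant at its lowest located minimum, in electronic energy, in the gas phase, on geometries optimised at B3LYP-D3(BJ)/def2-SVP. +2.2 kcal/mol: by so much this step's barrier moves from B3LYP-D3(BJ)/def2-SVP, 22.2 kcal/mol, to ωB97M-V/def2-TZVP, 24.4 kcal/mol. In its class, 138 steps computed alike, the same change comes to +1.5 kcal/mol in the median and to between -0.5 kcal/mol and +4.0 kcal/mol in eight of ten: this step lies inside that span. Here the allowance outweighs the class's median move, +1.5 kcal/mol; for a next step computed alike, put the ωB97M-V/def2-TZVP barrier at the B3LYP-D3(BJ)/def2-SVP barrier plus the class's median, allowance 2.5 kcal/mol: among the steps counted the allowance covered eight of ten or more. Taken as it is, this step's barrier at B3LYP-D3(BJ)/def2-SVP misses the one at ωB97M-V/def2-TZVP by 2.2 kcal/mol; once the median is added the distance is 0.7 kcal/mol (the sum: 23.7 kcal/mol): within the allowance. This step is one of the 138 steps counted.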